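The groups on and next to the reacting atoms can be read straight from the drawing: `[CH:6]#[N+:4][NH-:1].CC(=O)O[C:9]1=[CH:3]CCC1>>CC(=O)O[C@:9]12CCC[C@H:3]1[CH:6]=[N:4][NH:1]2`. The step drawn here, read from left to right, is a 1,3-dipolar cycloaddition of a nitrile imine to an alkene.

In `[CH:6]#[N+:4][NH-:1]` each end of the three-atom chain bears one hydrogen and no other group: C6 at the carbon end, N1 at the nitrogen end. C6 is triply bonded to the central N4, which carries the formal positive charge. N1, joined to N4 by a single bond, carries the formal negative charge.

The alkene `CC(=O)O[C:9]1=[CH:3]CCC1` is a five-membered carbon ring with one double bond, C3-C9, and three methylene groups complete the ring. The two alkene carbons carry different groups. C9 bears an acetoxy group through its oxygen and has a methylene as its ring neighbour. C3 bears one hydrogen and also has a methylene as its ring neighbour. The carbonyl carbon and the methyl group of the acetoxy group keep all their bonds in this step.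

Two bonds form. C6-C3 joins the carbon end of the nitrile imine to the alkene carbon that bears the hydrogen, and N1-C9 joins the nitrogen end to the alkene carbon that bears the acetoxy group. C3-C9 drops to a single bond, and C6-N4, triple as drawn, is a double bond in the product.

The product `CC(=O)O[C@:9]12CCC[C@H:3]1[CH:6]=[N:4][NH:1]2` has a new five-membered ring, fused to the carbon ring along C3-C9. C9 now bears both the acetoxy oxygen and N1, C3 bears its hydrogen and C6, and both are drawn as defined stereocentres. The drawing of the product carries no formal charges.

On geometries from B3LYP-D3(BJ)/def2-SVP throughout: electronic energies in the gas phase, with barriers from the separated molecules. 10.5 kcal/mol at B3LYP/def2-SVP, 2.5 kcal/mol at B3LYP-D3(BJ)/def2-SVP: this step's barrier moves by -8.0 kcal/mol between the two. Over 173 steps of the class, computed alike, that change has a median of -6.6 kcal/mol; its middle eight tenths run from -7.9 kcal/mol to -5.7 kcal/mol: this step lies under the lower end of that span. In eight of ten or more of these steps the class's median, added to the barrier at B3LYP/def2-SVP, gave the barrier at B3LYP-D3(BJ)/def2-SVP to within 1.3 kcal/mol: on a next step of the class computed alike allow for that much. Held against this step: the sum, 3.9 kcal/mol, lies 1.4 kcal/mol from the barrier at B3LYP-D3(BJ)/def2-SVP, 2.5 kcal/mol: outside the allowance.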